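What happens in this step, `C[C@@H:6]([C:8](c1ncco1)=[O:7])[Si:3](C)(C)C>>C/[CH:6]=[C:8](\c1ncco1)[O:7][Si:3](C)(C)C`, and what should I allow for on its barrier when two kinds of calculation are set side by side?

Take the bonds to be made and broken: Si3-O7 has to be made, and Si3-C6 has to be broken. The step drawn here, read from left to right, is a 1,3-shift of a silyl group from carbon to oxygen.

Now look at what each reacting atom carries in the reactant, which is a ketone. C8 is its carbonyl carbon, joined to O7 by a double bond. It has two further neighbours: C6 and a carbon of a five-membered oxazole ring. That ring carbon is the one between the ring nitrogen and the ring oxygen, and the ring is drawn the same on both sides of the arrow. C6 stands next to the carbonyl group and carries a methyl group, one hydrogen, C8 and Si3. These are four different substituents, and the reactant is drawn as one stereoisomer at C6. Si3 carries three methyl groups, with C6 as its fourth neighbour. O7 is bonded to C8 alone.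

In the product, a silyl enol ether, Si3-O7 is the new bond, and O7 now bears C8 and Si3. C6-C8 rises to a double bond, and C8-O7 drops to a single bond. C6 now bears the methyl group, its hydrogen and C8. The methyl group and the oxazole ring are drawn on the same side of that double bond.

Counted from the reactant at its lowest located minimum: electronic energies, gas phase, geometries from B3LYP-D3(BJ)/def2-SVP throughout. This step's barrier is 32.5 kcal/mol at B3LYP/def2-SVP and 34.3 kcal/mol at B3LYP-D3(BJ)/def2-SVP: it moves by +1.8 kcal/mol. Among the 118 steps of its class computed alike the median move is +1.0 kcal/mol; between -0.1 kcal/mol and +1.7 kcal/mol lie eight of ten: this step lies over the upper end of that span. For a next step of this class computed alike: add the class's median to the barrier at B3LYP/def2-SVP and allow for 1.1 kcal/mol: in eight of ten or more of these steps the sum lay that near the barrier at B3LYP-D3(BJ)/def2-SVP. For this step the sum is 33.5 kcal/mol and the barrier at B3LYP-D3(BJ)/def2-SVP 34.3 kcal/mol: 0.8 kcal/mol apart, within the allowance; the allowance is the longer of the span's two sides, so a step beyond the span's nearer end can still lie within the allowance; taken as it is, the barrier at B3LYP/def2-SVP misses that at B3LYP-D3(BJ)/def2-SVP by 1.8 kcal/mol; this step is itself among the 118 steps counted.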